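`CC[C:7](C)=[C:6]=O.Fc1cc(F)cc([CH:5]=[O:1])c1>>CC[C@@:7]1(C)[C:6](=O)[O:1][C@H:5]1c1cc(F)cc(F)c1`

`CC[C:7](C)=[C:6]=O.CCC[CH:5]=[O:1]>>CCC[C@@H:5]1[C@:7](C)(CC)[C:6](=O)[O:1]1`

Each of the two reactions drawn here, read from left to right, is a [2+2] cycloaddition of a ketene with a carbonyl compound to a beta-lactone.

The 3,5-difluorophenyl member and the propyl member share one ketene, `CC[C:7](C)=[C:6]=O`, in which C7 is doubly bonded to C6 and C6 is doubly bonded to an oxygen atom. C7 carries a methyl group and an ethyl group. The partner of this ketene is an aldehyde in each case, with C5 doubly bonded to O1 and one hydrogen atom on C5: `O=Cc1cc(F)cc(F)c1` in the 3,5-difluorophenyl member and `CCCC=O` in the propyl member.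

The bond changes are identical in the two members. C7-C5 forms and C6-O1 forms. C7-C6 drops to a single bond, and C5-O1 drops to a single bond. No atom leaves either molecule.

The one group that is changed is the substituent on C5, an atom that gains a bond. In the 3,5-difluorophenyl member it is a benzene ring with two fluorine atoms, both meta to the point of attachment. In the propyl member it is an unbranched chain of three carbon atoms, attached through its methylene end.

The products are `CC[C@@:7]1(C)[C:6](=O)[O:1][C@H:5]1c1cc(F)cc(F)c1` and `CCC[C@H:5]1[O:1][C:6](=O)[C@@:7]1(C)CC`. Each holds a four-membered ring of three carbon atoms and one oxygen atom. Within these products, C5 and C7 are stereocentres, and C6 is a carbonyl carbon bonded to O1.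

The barriers are given in electronic energy, in the gas phase; the geometries come from B3LYP-D3(BJ)/def2-SVP for both levels; the zero of both barriers is the separated molecules; a gap is called only where it is larger than 1.0 kcal/mol.

For the 3,5-difluorophenyl member the barrier at B3LYP-D3(BJ)/def2-SVP is 20.0 kcal/mol, for the propyl member it is 22.3 kcal/mol, a gap of 2.3 kcal/mol with the 3,5-difluorophenyl member as the lower.

The 3,5-difluorophenyl member comes to a barrier of 23.7 kcal/mol at B3LYP-D3(BJ)/def2-TZVP, the propyl member to one of 25.9 kcal/mol; between the two lies a gap of 2.2 kcal/mol, the 3,5-difluorophenyl member being the lower.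

Between B3LYP-D3(BJ)/def2-SVP and B3LYP-D3(BJ)/def2-TZVP the two barriers move by +3.7 kcal/mol (the 3,5-difluorophenyl member) and +3.6 kcal/mol (the propyl member); the gap, the propyl member's barrier less the 3,5-difluorophenyl member's, goes from +2.3 kcal/mol to +2.2 kcal/mol: a move of 0.1 kcal/mol.

For the 461 pairs counted in this class, which 357 reactions make up, barriers move by 2.8 kcal/mol in the median, gaps by 0.4 kcal/mol, each taken without its sign; in eight of ten pairs the gap moves by 0.8 kcal/mol at most; counted over the 338 pairs whose gap is called at B3LYP-D3(BJ)/def2-SVP: the same order at B3LYP-D3(BJ)/def2-TZVP in 323, the other order in none, too close to call in 15; this pair is among those counted.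

If a further pair of this class is in question, the gap at B3LYP-D3(BJ)/def2-TZVP is usually found within 0.8 kcal/mol of the gap at B3LYP-D3(BJ)/def2-SVP; against a gap's 0.4 kcal/mol, a barrier's own median move is 2.8 kcal/mol: twice as much or more; the 0.8 kcal/mol comes from the spread of the gaps' moves and says nothing of the error of either level.

This pair's gap moves by 0.1 kcal/mol, within the allowance of 0.8 kcal/mol; the 3,5-difluorophenyl member has the lower barrier at B3LYP-D3(BJ)/def2-SVP and at B3LYP-D3(BJ)/def2-TZVP alike: the order holds.

How often such an estimate holds was counted on some computed cases of the class; for further cases it may hold less often.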